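In `COC(=O)[C:5]#[N+:6][N-:2]C.CC(=O)OC[C:8]#[C:7]C>>COC(=O)[c:5]1[n:6][n:2](C)[c:7](C)[c:8]1COC(C)=O`, the bonds to be made are C5-C8 and N2-C7. As drawn, from left to right, this step is a 1,3-dipolar cycloaddition of a nitrile imine to an alkyne. The nitrile imine on the left contains the chain C5, N6, N2: C5 is joined to N6 by a triple bond and N6 to N2 by a single bond. N6 carries a formal positive charge and N2 a formal negative charge. A methyl ester group stands on C5 through its carbonyl carbon, and a methyl group stands on N2. The alkyne on the right is an acetate ester. Its triple bond C8-C7 bears a methyl group on C7 and, on C8, a methylene group whose oxygen carries the acetyl group. The product on the right of the arrow is one neutral molecule, a pyrazole, with a five-membered ring of N2, N6, C5, C8 and C7. The new bond C5-C8 joins the ester-bearing carbon of the nitrile imine to the alkyne carbon that holds the methylene group. The new bond N2-C7 joins the methylated nitrogen to the alkyne carbon that holds the methyl group. No link between two atoms is cut outright. In the pyrazole the two formal charges are absent, and the atom pairs of the two former triple bonds stand as ring bonds. N6 is the one ring atom with no substituent. Electronic energies in the gas phase are used throughout; both levels are run on one set of geometries, from B3LYP-D3(BJ)/def2-SVP; a reaction energy is the difference between the separate, relaxed molecules of the two sides. For this step the calculation gives a reaction energy of -113.8 kcal/mol at M06-2X/def2-TZVP and of -118.3 kcal/mol at ωB97M-V/def2-TZVP; that is a shift of -4.5 kcal/mol. Among the 384 steps counted for this class, the median shift is -4.0 kcal/mol, with eight of ten between -5.1 kcal/mol and -3.1 kcal/mol; this step is among those counted and lies inside that span. As to a further step of the class, take 4.0 kcal/mol off the value at M06-2X/def2-TZVP, and the result estimates that step's reaction energy at ωB97M-V/def2-TZVP, give or take 1.1 kcal/mol (how far that span reaches from its median); what the margin covers is the shift's spread among the counted steps, not the error of either level. Worked on this step, -113.8 kcal/mol less 4.0 kcal/mol makes -117.8 kcal/mol, against -118.3 kcal/mol at ωB97M-V/def2-TZVP, a gap of 0.5 kcal/mol, inside the margin.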